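On seeing `C1CC([C:10]([CH:2]=[C:5]=[O:9])=[O:8])C1.[CH2:1]=[O:3]>>C1CC([C:10]2=[CH:2][C:5](=[O:9])[O:3][CH2:1][O:8]2)C1`, the forecaster thought of the central ketene carbon C5 as the most electrophilic site present. The drawing itself fixes the frame of the question. The step drawn here, read from left to right, is a [4+2] cycloaddition of an alpha-oxoketene with a carbonyl compound to a 1,3-dioxin-4-one. Partner A is `[O:9]=[C:5]=[CH:2][C:10](=[O:8])C1CCC1`, which bears C2, C5, O8, O9 and C10, and partner B is `[CH2:1]=[O:3]`, which bears C1 and O3. In partner A, C10 carries the cyclobutyl group and a double bond to O8, C2 links C10 to C5, and C5 bears the terminal oxygen O9. Partner B is one carbon joined to one oxygen by a double bond. The product `[O:9]=[C:5]1[CH:2]=[C:10](C2CCC2)[O:8][CH2:1][O:3]1` holds a six-membered ring. Two bonds form, O8-C1 and C5-O3. C1 then stands between O3 and O8 in the ring. C10-C2 rises to a double bond, while O8-C10, C2-C5 and C1-O3 each drop to a single bond.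

The forecaster pictured the lone pair on O3 as the natural nucleophile to meet C5. It judged that this in-plane donation into an empty-looking orbital would escape the geometric demands of an ordinary pericyclic ring closure. It expected the C5-O3 contact to dominate the transition state. The O8-C1 bond should trail that contact, since the lone pair on O8 would add to C1 only once C5 had bent away from linearity and O8 had taken on enolate-like character. The forecaster inferred a figure for the barrier from this picture, and it judged that C5-O3 would be the shorter of the two new bonds at the saddle point. The forecaster concluded that the ring closure would be incomplete at that point and that the transition state should be early.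

The calculation locates a saddle point with a single imaginary frequency of 153i cm-1. The optimised structure has C5-O3 at 2.19 Å at the transition state. The forecast of 1.90 Å for C5-O3 came out 0.29 Å too short. The same structure has O8-C1 at 2.19 Å, and the forecast of 2.35 Å for O8-C1 came out 0.16 Å too long. O8-C1 at the transition state, 2.19 Å, and C5-O3, 2.19 Å, are about the same. Further along, the path ends with C5-O3 at 1.39 Å at the product end of the path and O8-C1 at 1.42 Å. C5-O3 makes up 72% of the stretching of the two forming bonds in the imaginary mode, while O8-C1 makes up 28% of the stretching of the two forming bonds in the imaginary mode.

Now the bonds that change only in order. By bond order is meant the Wiberg bond order in the IAO basis, by charge the IAO charge, at B3LYP-D3(BJ)/def2-SVP. The saddle point shows a bond order of 1.17 for C10-C2 at the transition state, a bond order of 1.65 for O8-C10 and a bond order of 1.50 for C2-C5. Next to these stand a bond order of 1.77 for C1-O3 and a bond order of 2.08 for O9-C5. How far have the two new bonds come at the saddle point? The bond order of O8-C1 at the transition state, 0.17, and that of C5-O3, 0.15, are about the same. O8-C1 stands at 16% of its change in bond order at the transition state, and C5-O3 stands at 15% of its change in bond order. O8-C1 and C5-O3 are about equally far along at the transition state. The blind forecast that the transition state would be early holds: the saddle point is early.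

Charges at the atoms of the new bonds come next, each beside its reactant value. For the ketene carbon, the path opens with 0.51 e on C5 at the reactant end of the path and reaches 0.50 e on C5 at the transition state. The oxygen of partner B carries -0.38 e on O3 at the reactant end of the path, then -0.40 e on O3 at the transition state. The ketone oxygen carries -0.46 e on O8 at the reactant end of the path, then -0.43 e on O8 at the transition state. The carbon of partner B carries 0.16 e on C1 at the reactant end of the path, then 0.17 e on C1 at the transition state.

For the energies, barriers are counted from the separated molecules; unless something else is named they are given in electronic energy, in the gas phase, at ωB97M-V/def2-TZVP//B3LYP-D3(BJ)/def2-SVP. The frontier orbitals of the separated partners open this part. Partner A has the HOMO of partner A at -7.0 eV at B3LYP-D3(BJ)/def2-SVP and the LUMO of partner A at -1.6 eV at B3LYP-D3(BJ)/def2-SVP. Partner B has the HOMO of partner B at -7.4 eV at B3LYP-D3(BJ)/def2-SVP and the LUMO of partner B at -1.3 eV at B3LYP-D3(BJ)/def2-SVP. The gap from the HOMO of partner A to the LUMO of partner B at B3LYP-D3(BJ)/def2-SVP, 5.7 eV, and the gap from the HOMO of partner B to the LUMO of partner A at B3LYP-D3(BJ)/def2-SVP, 5.7 eV, are about the same. The cost of reaching the saddle geometry opens with 9.3 kcal/mol of electronic energy to distort partner A into its transition-state shape at B3LYP-D3(BJ)/def2-SVP in the gas phase. Next comes 1.1 kcal/mol of electronic energy to distort partner B into its transition-state shape at B3LYP-D3(BJ)/def2-SVP in the gas phase. Set against these is an electronic interaction energy of -13.2 kcal/mol between the two distorted partners at the transition state at B3LYP-D3(BJ)/def2-SVP in the gas phase. The step as a whole carries a -35.8 kcal/mol reaction energy in electronic energy between the separate, relaxed molecules of the two sides at ωB97M-V/def2-TZVP//B3LYP-D3(BJ)/def2-SVP in the gas phase. The calculation gives a barrier of 2.3 kcal/mol in electronic energy above the separated molecules at ωB97M-V/def2-TZVP//B3LYP-D3(BJ)/def2-SVP in the gas phase. The blind forecast of 10.0 kcal/mol for the barrier in electronic energy above the separated molecules at ωB97M-V/def2-TZVP//B3LYP-D3(BJ)/def2-SVP in the gas phase came out 7.7 kcal/mol too high.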